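Take `C1CC1[C:2]#[N+:3][CH2-:4]`: a cyclopropyl ring sits on C2, N3 carries the formal positive charge, and C4 is a methylene end with the formal negative charge. Now take `CN(C)[C:8]#[N:9]`: a dimethylamino group sits on C8, and N9 is the terminal nitrogen of the cyano group. On the right of the arrow you find `CN(C)[C:8]1=[N:9][CH2:4][N:3]=[C:2]1C1CC1`. Read the drawing and you see that two bonds form, C2-C8 and C4-N9. The product carries a new ring of five atoms.

The step drawn here, read from left to right, is a 1,3-dipolar cycloaddition of a nitrile ylide to a cyano group.

How high is the barrier of this step? And which barrier do you mean, given that one saddle point can be quoted as several correct numbers? Let us fix a convention. Unless something else is named, barriers are counted from the separated molecules and given in electronic energy, in the gas phase, at ωB97M-V/def2-TZVP//B3LYP-D3(BJ)/def2-SVP. On that convention the step has a barrier of 8.6 kcal/mol at ωB97M-V/def2-TZVP//B3LYP-D3(BJ)/def2-SVP in the gas phase, in electronic energy, above the separated molecules.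

What happens when you change the kind of energy? Next on the ladder comes a barrier of 9.9 kcal/mol at ωB97M-V/def2-TZVP//B3LYP-D3(BJ)/def2-SVP in the gas phase, in electronic energy with zero-point energy, above the separated molecules. The step after that gives a barrier of 9.4 kcal/mol at ωB97M-V/def2-TZVP//B3LYP-D3(BJ)/def2-SVP in the gas phase, in enthalpy, above the separated molecules. Free energy is the next kind, and here the same saddle point carries a barrier of 21.8 kcal/mol at ωB97M-V/def2-TZVP//B3LYP-D3(BJ)/def2-SVP in the gas phase, in free energy (harmonic, 1 atm), above the separated molecules.

And the soft vibrations? The treatment of low modes after Grimme gives each vibration an entropy between that of a harmonic oscillator and that of a free rotor, closer to the rotor the softer the vibration, while zero-point energy and enthalpy stay harmonic. That treatment brings a barrier of 22.8 kcal/mol at ωB97M-V/def2-TZVP//B3LYP-D3(BJ)/def2-SVP in the gas phase, in free energy (low modes after Grimme, 1 atm), above the separated molecules.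

What about the standard state? Change it, and the harmonic free energy comes to a barrier of 19.9 kcal/mol at ωB97M-V/def2-TZVP//B3LYP-D3(BJ)/def2-SVP in the gas phase, in free energy (harmonic, 1 M), above the separated molecules. With the low modes after Grimme in that same standard state, the step carries a barrier of 20.9 kcal/mol at ωB97M-V/def2-TZVP//B3LYP-D3(BJ)/def2-SVP in the gas phase, in free energy (low modes after Grimme, 1 M), above the separated molecules.

From where do you count? Until now every barrier has stood on the separated molecules. The two partners also form a complex, and that minimum is a starting point of its own. From there the calculation finds a barrier of 13.9 kcal/mol at ωB97M-V/def2-TZVP//B3LYP-D3(BJ)/def2-SVP in the gas phase, in electronic energy, above the complex of the two partners. In free energy with the low modes after Grimme, the same start gives a barrier of 15.6 kcal/mol at ωB97M-V/def2-TZVP//B3LYP-D3(BJ)/def2-SVP in the gas phase, in free energy (low modes after Grimme, 1 M), above the complex of the two partners.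

Where does the step lead? The path has a reaction energy of -59.9 kcal/mol at B3LYP-D3(BJ)/def2-SVP in the gas phase, in electronic energy, between the minima at the two ends of the path. The step ends with a reaction energy of -66.2 kcal/mol at ωB97M-V/def2-TZVP//B3LYP-D3(BJ)/def2-SVP in the gas phase, in electronic energy, between the minima at the two ends of the path.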